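The forecaster thought at once of a high-energy dipole on seeing `C/[N:6]=[N+:1](\C)[N-:2]c1ccccc1.Cl[C:9]#[CH:3]>>C[N:6]1[N:1](C)[N:2](c2ccccc2)[CH:3]=[C:9]1Cl`. The step drawn here, read from left to right, is a 1,3-dipolar cycloaddition of an azimine to an alkyne. Partner A is `C/[N:6]=[N+:1](\C)[N-:2]c1ccccc1`, which bears N1, N2 and N6, and partner B is `[CH:3]#[C:9]Cl`, which bears C3 and C9. In partner A, N1 bears a methyl group and the formal positive charge, N2 bears the phenyl group and the formal negative charge, and N6 bears a methyl group. In partner B, C9 bears the chlorine and C3 a hydrogen, and these two carbons are joined by a triple bond that is drawn as a double bond in the product, while the N6-N1 double bond of partner A becomes a single bond. N6-C9 and N2-C3 are the two new bonds, and they close a five-membered ring of N1, N2, C3, C9 and N6.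

The forecaster reasoned that the three-nitrogen chain with its separated charges should be poorly stabilized. It concluded that the azimine would already lie high in energy and would need relatively little distortion to reach the transition state. The forecaster expected partner B to be reactive as well; it inferred that both features should ease the climb.

The forecaster then turned to the two new bonds. It reasoned that N2 should be the nucleophilic end because of its negative charge and its phenyl group. It expected N2 to attack C3 as the electrophilic end of partner B. The chlorine was thought to stabilize negative charge developing on C9. N6 should hang back as the neutral imine nitrogen carrying a methyl group. The forecaster concluded that N2-C3 should be clearly shorter than N6-C9 at the transition state. The forecaster judged the transition state to be early since the dipole should be unstable and the cycloaddition strongly exothermic. Such a structure should show long forming bonds and slight bending of the azimine chain.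

Geometry comes next. The optimised saddle point has an N2-C3 distance of 2.24 Å at the transition state, on the way to an N2-C3 distance of 1.44 Å at the product end of the path. The blind forecast of 2.15 Å for N2-C3 at the transition state came out 0.09 Å too short, which counts as a hit. The same structure has an N6-C9 distance of 2.09 Å, on the way to an N6-C9 distance of 1.40 Å at the product end of the path. The blind forecast of 2.35 Å for N6-C9 at the transition state came out 0.26 Å too long. Side by side, N2-C3 at the transition state, 2.24 Å, is longer than N6-C9, 2.09 Å. The blind forecast that N2-C3 would be clearly the shorter of the two does not hold.

The energy of the step is the next question. Unless something else is named, an energy here is an electronic energy with zero-point energy at ωB97M-V/def2-TZVP on geometries from B3LYP-D3(BJ)/def2-SVP in the gas phase, and a barrier is counted from the separated molecules. For the step as a whole the calculation has a reaction energy of -59.6 kcal/mol in electronic energy with zero-point energy between the separate, relaxed molecules of the two sides at ωB97M-V/def2-TZVP//B3LYP-D3(BJ)/def2-SVP in the gas phase. Between the two ends, the path runs in one stage. The climb to the saddle point divides into distortion and interaction. The 13.3 kcal/mol of electronic energy to distort partner A, the 13.6 kcal/mol of electronic energy to distort partner B and the electronic interaction energy of -15.5 kcal/mol between them add up to the barrier of 11.4 kcal/mol in electronic energy above the separated molecules at B3LYP-D3(BJ)/def2-SVP in the gas phase. Two continuum treatments of acetonitrile vary the medium. Going from the gas phase to a conductor-like polarizable continuum model of acetonitrile at B3LYP-D3(BJ)/def2-SVP, in electronic energy, raises the barrier, counted from the separated molecules, by 2.2 kcal/mol. Going from the gas phase to the SMD (solvation model based on density) continuum model of acetonitrile at B3LYP-D3(BJ)/def2-SVP, in electronic energy, moves the barrier, counted from the separated molecules, by 0.9 kcal/mol, which counts as about the same. The choice of functional and basis set is the next thing to vary. Keeping the structures of the saddle point and of the minima on both sides as B3LYP-D3(BJ)/def2-SVP gave them, the barrier in electronic energy with zero-point energy above the separated molecules in the gas phase is 12.0 kcal/mol at B3LYP-D3(BJ)/def2-SVP, 10.9 kcal/mol at B3LYP-D3(BJ)/6-31G(d), 12.9 kcal/mol at M06-2X/6-31G(d), 11.1 kcal/mol at PBE0-D3(BJ)/def2-SVP and 15.8 kcal/mol at ωB97M-V/def2-TZVP. The blind forecast of 16.0 kcal/mol for the barrier in electronic energy with zero-point energy above the separated molecules at ωB97M-V/def2-TZVP//B3LYP-D3(BJ)/def2-SVP in the gas phase came out 0.2 kcal/mol too high, which counts as a hit.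

Two further quantities describe the saddle point. By bond order is meant the Wiberg bond order in the IAO basis, by charge the IAO charge, at B3LYP-D3(BJ)/def2-SVP. The new bonds stand at N6-C9 with a bond order of 0.36 at the transition state and N2-C3 with a bond order of 0.29. Within the partners the structure has N6-N1 with a bond order of 1.29, C9-C3 with a bond order of 2.44 and N1-N2 with a bond order of 1.29. Between the partners, partner A has given up 0.10 e of charge at the transition state, and partner B has taken up 0.10 e of charge at the transition state. N6-C9 has made 33% of its change in bond order at the transition state, and N2-C3 has made 28% of its change in bond order. The two forming bonds have made 30% of their change in bond order on average, with a synchronicity of 0.93 at the transition state. N6-C9 and N2-C3 are about equally far along at the transition state. On the position of the saddle point along the path, the blind forecast that the transition state would be early holds: the saddle point is early.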